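In `C[O:4][C:2](C)(C)[NH2:1]`, C2 carries four groups: two methyl groups, a methoxy group bound through O4 and an amino group bound through N1. H1 is one of the two hydrogens on N1, and O4 bears a methyl group besides its bond to C2. The other reactant is `[CH2:5]=[CH2:8]`. Its two carbons, C5 and C8, are methylene ends joined by a double bond, and neither bears a substituent. The step as drawn is `[CH2:5]=[CH2:8].C[O:4][C:2](C)(C)[NH2:1]>>C[C:2](C)=[NH:1].C[O:4][CH2:8][CH3:5]`. Two bonds form, C5-H1 and C8-O4, and two break, H1-N1 and O4-C2. C2-N1 rises to a double bond, and C8-C5 drops to a single bond. H1 thus ends on C5, and the methoxy group, still whole, ends on C8. The products are `C[C:2](C)=[NH:1]` and the ether `[CH3:5][CH2:8][O:4]C`. At the transition state the reacting atoms form a ring of six atoms: C5, C8, O4, C2, N1 and H1.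

From these structures the lone pair on N1 would be expected to act as the engine of the step. That lone pair should push electron density into C2 as O4-C2 stretches. The forecaster reasoned that the departing oxygen would carry negative charge toward C8. The two methyl groups on C2 should stabilise the developing positive character, so the cleavage of O4-C2 should start first. The forecaster argued that the hydrogen on N1 would become acidic only once the nitrogen had taken on positive character, and that its transfer to C5 would lag behind. Ethylene should offer little assistance at either end because it has no polarising substituent. The forecaster concluded that O4-C2 would break ahead of the forming of C5-H1, with one transition state and no intermediate, and that the path would run in one stage. A demanding transition state was expected because an alkyl carbon-oxygen bond and a nitrogen-hydrogen bond would both have to be broken on the way to an unactivated alkene carbon. The forecaster judged that the heavy-atom cleavage would have gone ahead with the hydrogen still in flight, and that the transition state would be late along the path.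

The path itself comes next, and two conventions apply to it. Unless something else is named, an energy here is an electronic energy at B3LYP-D3(BJ)/def2-SVP in the gas phase, and a barrier is counted from the complex of the two partners. By bond order is meant the Wiberg bond order in the IAO basis, by charge the IAO charge.

The atoms to watch are H1 and O4. Each stands between an old partner and a new one: H1 between N1 and C5, O4 between C2 and C8. 1% into the stretch of the path in which the bonds change, the electronic energy at B3LYP-D3(BJ)/def2-SVP in the gas phase stands at 16.2 kcal/mol above the complex of the two partners; C5-H1 is 2.10 Å long (bond order 0.03), C8-O4 is 2.40 Å long (0.05), H1-N1 is 1.02 Å long (0.89), O4-C2 is 1.61 Å long (0.77).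

How high is the top of the climb? The step has a 52.7 kcal/mol barrier in electronic energy above the complex of the two partners at B3LYP-D3(BJ)/def2-SVP in the gas phase; beside it stands a 61.1 kcal/mol barrier in electronic energy above the complex of the two partners at ωB97M-V/def2-TZVP//B3LYP-D3(BJ)/def2-SVP in the gas phase. The blind forecast of 45.0 kcal/mol for the barrier in electronic energy above the complex of the two partners at B3LYP-D3(BJ)/def2-SVP in the gas phase came out 7.7 kcal/mol too low.

Where on the stretch does the top lie? The transition state comes at 59% of the stretch of the path in which the bonds change. As for its character, the blind forecast that the transition state would be late does not hold: judged by how far the bond changes have come, the transition state is central.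

What do the same four bonds look like at the top? 59% into the stretch of the path in which the bonds change, the electronic energy at B3LYP-D3(BJ)/def2-SVP in the gas phase stands at 52.7 kcal/mol above the complex of the two partners; C5-H1 is 1.58 Å long (bond order 0.28), C8-O4 is 1.88 Å long (0.48), H1-N1 is 1.16 Å long (0.60), O4-C2 is 2.22 Å long (0.20). At 59% of that stretch the path is not yet at its end: the energy there lies 60.0 kcal/mol above the minimum at the product end of the path. The whole path has a reaction energy in electronic energy between the minima at the two ends of the path at B3LYP-D3(BJ)/def2-SVP in the gas phase that comes to -7.3 kcal/mol.

Do the bonds change together or one after the other? O4-C2 is half changed at 36% of the stretch of the path in which the bonds change, and C5-H1 is half changed at 64% of that stretch. The sequence: the blind forecast that O4-C2 would change before C5-H1 along the path holds: along the path C5-H1 lags behind O4-C2. O4-C2 is further along than C8-O4 at the transition state, and at the transition state, C8-O4 is further along than C5-H1. At H1, along the path H1-N1 and C5-H1 change together. Along the path H1-N1 lags behind O4-C2. The blind forecast that the path would run in one stage holds: the path runs in one stage.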